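Question: for the step `C[C:3]#[N+:5][CH-:1]/[C:8](C)=[N:6]/c1ccccc1F>>C[c:3]1[n:5][cH:1][c:8](C)[n:6]1-c1ccccc1F`, what must happen at C3-N6, C1-C8, C3-N5 and C8-N6, and what barrier does the calculation give for it?

The step drawn here, read from left to right, is a ring closure of a C-imidoyl nitrile ylide to an imidazole.

The one bond to be made is C3-N6, and no bond is broken outright: the other three bonds stay in place and change their order. The reactant is an open chain of five atoms, running C3, N5, C1, C8, N6. C3 carries a methyl group and is joined to N5 by a triple bond, and N5 bears the formal positive charge. C1 bears one hydrogen and the formal negative charge, and it is joined by single bonds to N5 and to C8. C8 carries the second methyl group and is joined to N6 by a double bond. N6 carries an ortho-fluorophenyl group, with the fluorine on the ring carbon next to the one bonded to N6, and as drawn it has no bond to C3. The only ring in the reactant is the benzene ring of that group.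

The new bond C3-N6 closes the chain into a five-membered imidazole ring. In one drawing of this ring, C3-N5 drops to a double bond, C8-N6 drops to a single bond and C1-C8 rises to a double bond. The formal charges are gone: N5 is a ring nitrogen with no substituent, C1 keeps its hydrogen, C3 and C8 keep their methyl groups, and N6 is the ring nitrogen that carries the aryl group.

On geometries from B3LYP-D3(BJ)/def2-SVP throughout: electronic energies in the gas phase, with barriers from the reactant at its lowest located minimum.

Between M06-2X/def2-TZVP and ωB97M-V/def2-TZVP this step's barrier moves by -1.4 kcal/mol: from 2.3 kcal/mol to 0.9 kcal/mol.

The class's own record, 40 steps computed alike: a median move of -1.4 kcal/mol, eight of ten from -1.9 kcal/mol to +1.0 kcal/mol: this step lies inside that span.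

The barrier at M06-2X/def2-TZVP with the class's median added came within 2.4 kcal/mol of the barrier at ωB97M-V/def2-TZVP in eight of ten or more of these steps: allow for as much on a next step of the class.

For this step too the sum came within the allowance: 0.9 kcal/mol, 0.0 kcal/mol from its barrier at ωB97M-V/def2-TZVP; taken as it is, the barrier at M06-2X/def2-TZVP misses that at ωB97M-V/def2-TZVP by 1.4 kcal/mol; this step is one of the 40 steps counted.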